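A: The step as drawn is `FC(c1ccc(cc1)-c1nn(Cc2cc(-n3ccnc3)c[c:5]c2OC[CH:8]=[CH2:4])c(=O)o1)(F)F>>[CH:8]1[CH2:4][c:5]2cc(cc(Cn3c(=O)oc(-c4ccc(C(F)(F)F)cc4)n3)c2OC1)-n1cncc1`. C5 is the open ring carbon of the arene. One ring neighbour of C5 carries the ether oxygen of the allyl group; the other carries hydrogen, and the imidazole ring sits on the next carbon along.

B: What sits on the alkene carbons?

A: C4 is the terminal methylene of the allyl group. C8 bears one hydrogen and is joined to the methylene on oxygen.

B: Which bonds change as drawn?

A: C4-C5 forms, and C4-C8 becomes a single bond. No bond breaks as drawn. The product carries its open valence on C8, inside the new ring.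

What happens here is a closure of a six-membered ring by an aryl radical at an allyl group.

B: What does the alkene bond look like in the reactant?

A: The reactant has C4-C8 measuring 1.32 Å at the path's start.

B: How far apart are C4 and C5 at the saddle, and what of C4-C8 there?

A: The optimised saddle point shows C4-C5 of length 2.32 Å in the transition state, with C4-C8 at 1.34 Å at the saddle.

B: And in the product?

A: The product shows C4-C5 measuring 1.51 Å at the product end of the path, beside a C4-C8 separation of 1.48 Å at the product end of the path.

B: How high is the barrier?

A: For the energies, barriers start from the path's first minimum, as gas-phase electronic energy. The neural network potential OrbMol v2 produced the energies and coordinates. The step faces a 6.3 kcal/mol barrier. One initial conformer lies behind the barrier.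

B: And where does the step finish in energy?

A: The calculation assigns it a reaction energy of -39.4 kcal/mol, from the first minimum to the last. The potential stands in for ωB97M-V with def2-TZVPD.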